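Which groups sit on or next to the reacting atoms? The reaction as drawn is `C=CC[N+:6](=[CH2:8])[O-:7].C[Se][CH:1]=[CH2:4]>>C=CC[N:6]1[CH2:8][CH2:4][C@H:1]([Se]C)[O:7]1`.

As drawn, from left to right, this step is a 1,3-dipolar cycloaddition of a nitrone to an alkene.

What does each partner bring? On the nitrone, N6 bears an allyl group, carries the formal positive charge and is double-bonded to the methylene carbon C8. O7, singly bonded to N6, carries the formal negative charge. On the alkene, C1 bears the methylseleno group and one hydrogen, while C4 is the unsubstituted methylene end.

Which end meets which? The two methylene carbons join: C8-C4 forms. The selenium-bearing carbon takes the oxygen: O7-C1 forms.

What becomes of the double bonds? C8-N6 drops to a single bond, and C4-C1 drops to a single bond.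

What does the product look like? N6, C8, C4, C1 and O7 make up a five-membered ring, and the drawing has no formal charges. C1 is bonded to oxygen, selenium, C4 and hydrogen, and it is drawn as a stereocentre of defined configuration.

The geometries are those optimised in the gas phase, and a solvent model enters by single-point energies on them; as its zero a barrier has the separated molecules; the level is B3LYP-D3(BJ)/def2-SVP throughout, and the kind of energy is electronic. In the gas phase this step's barrier is 4.8 kcal/mol; in a conductor-like polarizable continuum model of toluene it is 6.6 kcal/mol, and the shift is +1.8 kcal/mol. In the class as counted, 489 steps, this change of medium moves the barrier by +1.6 kcal/mol in the median; +0.9 kcal/mol to +2.4 kcal/mol covers eight of ten steps; this step belongs to those counted and lies within that span. For a further step that belongs to this class, the class's rule gives that step's barrier in the conductor-like model of toluene as the one in the gas phase plus 1.6 kcal/mol, in most cases within 0.8 kcal/mol (so far does the span reach from its median); the margin takes up the spread of the shift: how near a continuum model comes to a real solvent is another matter. On the present step 4.8 kcal/mol plus 1.6 kcal/mol comes out at 6.4 kcal/mol; the calculation in the conductor-like model of toluene gives 6.6 kcal/mol, and that leaves 0.2 kcal/mol, inside the margin; had nothing been added, 1.8 kcal/mol would lie between the two.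

How often such an estimate holds was counted on some computed cases of the class; for further cases it may hold less often.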